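What barrier does the step `c1c(CN[C@H]2C(C[CH:3]=[CH2:5])(C(OC2)=O)CC=C)cccc1.c1cc(ccc1[C:8]#[N+:2][O-:7])F>>c1cccc(c1)CN[C@H]1[C@@](CC=C)(C(OC1)=O)C[C@@H:3]1[O:7][N:2]=[C:8](c2ccc(F)cc2)[CH2:5]1` have, and how long are C5-C8 and C3-O7 at its transition state?

The forecaster reasoned that the alkene carried no activating group and that the alkyl chain on C3 would donate only weakly. The forecaster was shown the drawings, the bonds that change, the method and what was asked, but no number. The forecaster judged that neither the ester group nor the amine should disturb the electronics much. The fluorine on the aryl ring was thought to have a small effect on the dipole. The forecaster argued that the dipole would have to bend at C8 and at N2, and it reasoned that this distortion should be the main cost of the barrier. The forecaster reasoned that a strongly exothermic ring closure would make the transition state early, so both new bonds should stay long. The forecaster expected C5-C8 to be shorter than C3-O7 at the saddle. The forecaster reasoned that the large substrate would bind the nitrile oxide through attractive contacts before reaction. It reasoned that part of this attraction would be lost at the saddle point, and that this loss should raise the barrier.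

Now the structures as drawn. In the substrate C3 and C5 are joined by a double bond in one allyl arm, with C5 the terminal methylene. In the fluorophenyl nitrile oxide C8 bears the aryl ring and is triply bonded to N2, which carries O7. In the product C5-C8 and C3-O7 are new bonds, C5-C3 has dropped to a single bond, and C8-N2 is drawn as a double bond. The product holds a new five-membered ring with one nitrogen and one oxygen, and the other allyl arm stands as drawn in the substrate.

As drawn, the step is a cycloaddition of a nitrile oxide to a terminal alkene.

Energies and structures come from a neural network potential named OrbMol v2. The potential mimics ωB97M-V with def2-TZVPD. Geometries and energies both include a correction from a small network taught on similar steps at the potential's target DFT level.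

The zero is the two partners' complex, in gas-phase electronic energy.

For this step the calculation yields an activation barrier of 18.5 kcal/mol; the blind guess of 15.0 kcal/mol for the barrier lay 3.5 kcal/mol too low. The step as a whole carries an energy change of -45.1 kcal/mol, between the minima at either end. The barrier counts from one arrangement and conformer of the partners, and a lower one may exist.

Next comes the geometry. Charges and Wiberg bond orders were taken from GFN2-xTB. The two new bonds show a bond order of 0.28 for C5-C8 at the transition state and a bond order of 0.18 for C3-O7. The other changing bonds show a bond order of 1.68 for C5-C3, a bond order of 2.06 for C8-N2 and a bond order of 1.36 for N2-O7.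

In the optimised product the new bonds have C5-C8 at 1.50 Å at the end of the path and a C3-O7 distance of 1.45 Å at the product end. The saddle point shows C5-C8 of length 2.15 Å at the saddle point, and the guess of 2.21 Å for C5-C8 ended up 0.06 Å too long. The second new bond stands at a C3-O7 distance of 2.31 Å at the saddle, and the forecast of 2.42 Å for C3-O7 came out 0.11 Å too long.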